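Bonds to make and break, reading `C1CO[B:9]([CH2:2][CH:4]=[CH2:5])O1.COC[CH:6]=[O:1]>>COC[C@@H:6]([CH2:5][CH:4]=[CH2:2])[O:1][B:9]1OCCO1`: C5-C6 and B9-O1 are new on the product side, and C2-B9 is gone.

As drawn, from left to right, this step is an allylboration of an aldehyde.

Left side, boron partner: `[CH2:5]=[CH:4][CH2:2][B:9]1OCCO1` is a five-membered ring of B9, two oxygens and two carbons, and B9 also carries an allyl group. In that group C2 is the methylene bonded to B9, C4 is the middle carbon with one hydrogen, and C5 is the methylene end of the double bond to C4. Left side, carbonyl partner: `COC[CH:6]=[O:1]` is methoxyacetaldehyde, with O1 double-bonded to C6, and C6 carrying one hydrogen and a methoxymethyl group.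

Right side, one molecule: `[CH2:2]=[CH:4][CH2:5][C@H:6](COC)[O:1][B:9]1OCCO1`. O1-C6 drops to a single bond. C5-C4 drops to a single bond, and C4-C2 rises to a double bond, which makes C2 a methylene end. C6 now carries four different groups, namely hydrogen, methoxymethyl, O1 and C5, and it is drawn with one defined configuration. B9 is bonded to three oxygens: O1 and the two of the ring.

Each reaction energy is taken between the separate, relaxed molecules of the two sides; only the level of the energy changes: the geometries are those of B3LYP-D3(BJ)/def2-SVP; all energies are electronic energies in the gas phase.

From B3LYP-D3(BJ)/def2-SVP to ωB97M-V/def2-TZVP this step's reaction energy goes from -46.6 kcal/mol to -44.5 kcal/mol: the reaction energy shifts by +2.1 kcal/mol.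

Among the 98 steps counted for this class, shifts run from +0.6 kcal/mol to +2.9 kcal/mol in eight cases of ten, with a median of +2.0 kcal/mol; among those counted, this step lies inside that span.

With a further step of this class in hand, add 2.0 kcal/mol to its reaction energy at B3LYP-D3(BJ)/def2-SVP to estimate the one at ωB97M-V/def2-TZVP, with a margin of 1.4 kcal/mol (how far the span above reaches from its median); that margin is on the change of level alone.

This step by the rule: -46.6 kcal/mol plus 2.0 kcal/mol comes to -44.6 kcal/mol; the calculation at ωB97M-V/def2-TZVP has -44.5 kcal/mol; 0.1 kcal/mol apart, inside the margin.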